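What happens to this ring ketone when it loses carbon monoxide, and how high is the barrier on the way to each of its two dienes?

Start with the drawing. `C[C@H:4]1[C:7](=[O:6])[CH2:1][CH:9]=[C:5]1c1ccc(Br)cc1` is a ring of five atoms. C7 is the carbonyl carbon, double-bonded to O6. On one side of it stands C4, which bears a methyl group and one hydrogen; on the other stands C1, a methylene. C1 is bonded to C9, C9 has a double bond to C5, and C5, which carries the bromophenyl group, is bonded back to C4.

Now read the reaction, `C[C@H:4]1[C:7](=[O:6])[CH2:1][CH:9]=[C:5]1c1ccc(Br)cc1>>C/[CH:4]=[C:5](/c1ccc(Br)cc1)[CH:9]=[CH2:1].[C-:7]#[O+:6]`. C4-C7 breaks and C1-C7 breaks, and C7 leaves with O6 as carbon monoxide. C4-C5 rises to a double bond, C9-C1 rises to a double bond, C7-O6 rises to a triple bond, and C5-C9 drops to a single bond.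

The fork lies at C4. The E-alkene path starts from `C[C@H:4]1[C:7](=[O:6])[CH2:1][CH:9]=[C:5]1c1ccc(Br)cc1` and ends in `[CH2:1]=[CH:9]/[C:5](=[CH:4]\C)c1ccc(Br)cc1`, with the methyl group and the bromophenyl group on opposite sides of C4-C5. The Z-alkene path starts from the mirror image, `C[C@@H]1C(=O)CC=C1c1ccc(Br)cc1`, and ends in `C=C/C(=C/C)c1ccc(Br)cc1`, with those two groups on one side. The hand drawn is arbitrary: either enantiomer of the ketone can take either path. The bonds that break are the same on both paths.

What would one expect from these structures alone? One would expect the bromophenyl group on C5 to be the deciding substituent. The forecaster reasoned that a methyl group swinging toward it would force the aryl ring to twist out of conjugation with the forming diene. That twist should cost stabilization during the build-up of the diene conjugation. The forecaster thought that the other sense of rotation would bring the methyl group only toward the small hydrogens on C1. It judged that the diene with methyl trans to aryl would be the more stable one. It reasoned that the stabilities of the two dienes should carry over into the barriers. The forecaster expected that the E-alkene path would have the lower barrier, and it guessed a size for the gap.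

Unless something else is named, an energy here is an electronic energy at ωB97M-V/def2-TZVP on geometries from B3LYP-D3(BJ)/def2-SVP in the gas phase, and a barrier is counted from the reactant at its lowest located minimum. The blind forecast that the E-alkene path would have the lower barrier does not hold: the barrier in electronic energy above the reactant at its lowest located minimum at ωB97M-V/def2-TZVP//B3LYP-D3(BJ)/def2-SVP in the gas phase on the E-alkene path, 59.5 kcal/mol, is higher than that on the Z-alkene path, 55.6 kcal/mol. On the size of the gap, the blind forecast of 2.0 kcal/mol for the gap by which the E-alkene path would lie below the other, both barriers taken in electronic energy above the reactant at its lowest located minimum at ωB97M-V/def2-TZVP//B3LYP-D3(BJ)/def2-SVP in the gas phase, came out 5.9 kcal/mol too large. Counted directly between the two paths, the barrier in electronic energy above the reactant at its lowest located minimum at ωB97M-V/def2-TZVP//B3LYP-D3(BJ)/def2-SVP in the gas phase of the Z-alkene path lies 3.9 kcal/mol below that of the E-alkene path. The Z-alkene path is favoured over the E-alkene path, of the paths computed.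

Next come the transition states themselves. For what follows, the bond orders are of Wiberg's kind, in the IAO basis and the charges are IAO charges, at B3LYP-D3(BJ)/def2-SVP. Where along the reaction do they stand? The transition state is central in both paths. Take the Z-alkene path and its two breaking bonds: C1-C7 and C4-C7 are about equally far along at the Z-alkene transition state. As for C1-C7 on the two paths, the share of its change in bond order that C1-C7 has made at the Z-alkene transition state, 59%, is smaller than that at the E-alkene transition state, 66%. For the other breaking bond and the charges, the two paths are about the same in the share of its change in bond order that C4-C7 has made, the charge on C4, the charge on C1 and the charge on C7, all at the transition state.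

What of the separated products, each diene with its carbon monoxide? The reaction energy in electronic energy between the separate, relaxed molecules of the two sides at ωB97M-V/def2-TZVP//B3LYP-D3(BJ)/def2-SVP in the gas phase on the Z-alkene path, 25.1 kcal/mol, is lower than that on the E-alkene path, 26.5 kcal/mol. Last, with the energies from the geometry optimisation itself, the barrier in electronic energy above the reactant at its lowest located minimum at B3LYP-D3(BJ)/def2-SVP in the gas phase on the Z-alkene path, 53.6 kcal/mol, is lower than that on the E-alkene path, 56.9 kcal/mol.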